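`c1ccc([C:6]2=[N:8][C@H:3](c3cccnc3)[CH2:9]2)cc1>>c1ccc([C:6](/[N:8]=[CH:3]\c2cccnc2)=[CH2:9])cc1`

`c1ccc([C:6]2=[N:8][C@H:3](C3CC3)[CH2:9]2)cc1>>c1ccc([C:6](/[N:8]=[CH:3]\C2CC2)=[CH2:9])cc1`

Each of the two reactions drawn here, read from left to right, is a four-electron ring opening of a 1-azetine.

What stays the same in the 3-pyridyl member and the cyclopropyl member is the entire reacting frame. Each reactant holds a four-membered ring of C6, N8, C3 and C9, with a double bond between C6 and N8. C6 carries a phenyl ring, C9 is a methylene carbon, and C3 carries one hydrogen and the group that differs. C3 is a stereocentre as drawn in each reactant. The same changes apply to both reactions: the ring bond C9-C3 breaks, C6-N8 drops to a single bond, N8-C3 rises to a double bond, and C9-C6 rises to a double bond. No bond forms between atoms that were not already joined.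

The one group changed stands on C3, which is an end of the breaking bond and thus an atom that loses a bond. In the 3-pyridyl member it is a six-membered ring holding one nitrogen atom, attached through the ring carbon two bonds from that nitrogen. In the cyclopropyl member it is a three-membered carbon ring, attached through one of its carbons.

Each product is an open chain in which C9 is a terminal methylene, C6 bears the phenyl ring, N8 links C6 to C3, and C3 bears its hydrogen and the varied group.

The energies at both levels rest on the geometries optimised at B3LYP-D3(BJ)/def2-SVP; a barrier means, for both members, the height above the reactant at its lowest located minimum; every barrier below is an electronic energy in the gas phase; at 1.0 kcal/mol or less a gap counts as too close to call.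

For the 3-pyridyl member the barrier at B3LYP-D3(BJ)/def2-SVP is 35.1 kcal/mol, for the cyclopropyl member it is 36.6 kcal/mol; the 3-pyridyl member's is the lower by 1.5 kcal/mol.

The 3-pyridyl member comes to a barrier of 33.9 kcal/mol at B3LYP-D3(BJ)/def2-TZVP, the cyclopropyl member to one of 35.4 kcal/mol; the 3-pyridyl member's is the lower by 1.5 kcal/mol.

The barriers move by -1.2 kcal/mol for the 3-pyridyl member and by -1.2 kcal/mol for the cyclopropyl member between B3LYP-D3(BJ)/def2-SVP and B3LYP-D3(BJ)/def2-TZVP: taken as the cyclopropyl member's barrier less the 3-pyridyl member's, the gap is +1.5 kcal/mol before the change and after, no move to the tenth.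

For the 399 pairs counted in this class, which 336 reactions make up, by size, the median move is 1.3 kcal/mol for a barrier and 0.3 kcal/mol for a gap, and eight gaps of ten move by 1.0 kcal/mol or less; among the 266 pairs with a called gap at B3LYP-D3(BJ)/def2-SVP the order is the same at B3LYP-D3(BJ)/def2-TZVP for 243, the other way round for none and too close to call for 23; this pair is one of those counted.

With a further pair of the class in view, carry the gap over from B3LYP-D3(BJ)/def2-SVP to B3LYP-D3(BJ)/def2-TZVP unchanged and allow 1.0 kcal/mol, which covers eight cases of ten; against a gap's 0.3 kcal/mol, a barrier's own median move is 1.3 kcal/mol: twice as much or more; these numbers are on the change of level alone, not on how true either level is.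

Worked on this pair: a move of 0.0 kcal/mol, within the 1.0 kcal/mol that eight of ten keep; the 3-pyridyl member has the lower barrier at B3LYP-D3(BJ)/def2-SVP and at B3LYP-D3(BJ)/def2-TZVP alike: the order holds.

How often such an estimate holds was counted on some computed cases of the class; for further cases it may hold less often.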